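What happens to this rearrangement when the cyclopropyl group on the ring is swapped for an oxazol-2-yl group?

What stays the same in both reactions is the aryl ether with its allyl chain and the way that chain moves. The cyclopropyl member runs `c1c[cH:2][c:9](C2CC2)[cH:7][c:11]1[O:1][CH2:3][CH:5]=[CH2:10]>>C1=C[CH:2]=[C:9](C2CC2)[C@@H:7]([CH2:10][CH:5]=[CH2:3])[C:11]1=[O:1]`, and the oxazol-2-yl member runs `c1c[c:11]([O:1][CH2:3][CH:5]=[CH2:10])[cH:7][c:2](-c2ncco2)c1>>C1=C[C:11](=[O:1])[C@H:7]([CH2:10][CH:5]=[CH2:3])[C:2](c2ncco2)=C1`. In each, O1 sits on the ring carbon C11 and carries the chain C3, C5, C10. Read across either arrow. C7-C10 forms and O1-C3 breaks, in the same step. C11-O1 rises to a double bond and C7-C11 drops to a single bond. Along the chain, C3-C5 rises to a double bond and C5-C10 drops to a single bond. The product is a cyclic ketone carrying the allyl chain on C7.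

What changes is one group on the ring. In the cyclopropyl member it stands on C9, in the oxazol-2-yl member on C2. Each label belongs to its own reaction, and both mark the ring carbon bonded to C7. The group therefore sits next to C7, an atom that gains a bond.

That leaves two open questions. How high is the barrier in each member? And what does each transition state look like beside that group?

For the energies, the level is ωB97M-V/def2-TZVP//B3LYP-D3(BJ)/def2-SVP in the gas phase, the energies are given in electronic energy and a barrier is counted from the reactant at its lowest located minimum, unless something else is named. From the cyclopropyl member to the oxazol-2-yl member the barrier in electronic energy above the reactant at its lowest located minimum at ωB97M-V/def2-TZVP//B3LYP-D3(BJ)/def2-SVP in the gas phase goes down by 1.4 kcal/mol, from 44.5 kcal/mol to 43.1 kcal/mol.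

Now to the transition states. Each has six atoms in a ring, lying roughly as in the boat form of cyclohexane. For the bonds and atoms, by bond order is meant the Wiberg bond order in the IAO basis, by charge the IAO charge, at B3LYP-D3(BJ)/def2-SVP. The bond to ask about next is C7-C10, made at the atom beside the group. How far has it come against O1-C3? Taking the members in turn, at the transition state of the cyclopropyl member, C7-C10 is less advanced than O1-C3, and at the transition state of the oxazol-2-yl member, C7-C10 is less advanced than O1-C3.

Where on the path do the two saddle points stand? The transition state is central in both members. And what of the progress of the bonds, the charges on the reacting atoms and the evenness of the change? The two members are about the same in the mean share of their change in bond order that the two forming and breaking bonds have made, the charge on C7, the charge on O1, the charge on C3, the charge on C10 and the synchronicity, all at the transition state.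

Where does each step end? The reaction energy in electronic energy between the reactant and the product, each at its lowest located minimum at ωB97M-V/def2-TZVP//B3LYP-D3(BJ)/def2-SVP in the gas phase for the cyclopropyl member, 9.6 kcal/mol, is higher than that for the oxazol-2-yl member, 8.2 kcal/mol.

How far does the gap in the barriers hang on the level? The barrier in electronic energy above the reactant at its lowest located minimum at B3LYP-D3(BJ)/def2-SVP in the gas phase for the cyclopropyl member, 37.4 kcal/mol, is higher than that for the oxazol-2-yl member, 36.0 kcal/mol.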